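Student: In this step, `O(c1c[c:3]c(N(C(c2c3ccccc3nc(-c3ccc(cc3)C)c2)=O)C[CH:9]=[CH2:7])c(C)c1)C>>c12N(C[C@@H:9]([c:3]2cc(cc1C)OC)[CH2:7])C(c1c2c(nc(-c3ccc(cc3)C)c1)cccc2)=O`, what actually changes, and how high is the climb?

Tutor: Begin with the bonds. C9-C3 forms, and it is the one new bond drawn. C7-C9 is a double bond in the reactant and falls to a single bond in the product. Now look at the atoms around them. C3 is a ring carbon of the aryl group, drawn with an unpaired electron and with no hydrogen on it. Its ring neighbour carries the amide nitrogen, and that nitrogen carries the allyl group, whose central carbon is C9 and whose terminal methylene is C7. The same aryl ring also bears a methyl group and a methoxy group. In the product, C9 is bonded to C3, and C7 is the carbon with the unpaired electron. This is a five-membered ring closure by an aryl radical on an allyl group.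

So what are the lengths of these two bonds at the transition state? The computed structure has C9-C3 measuring 2.29 Å at the saddle point and C7-C9 measuring 1.35 Å at the saddle point. Beside those lengths, the reactant has C7-C9 measuring 1.32 Å at the reactant end. On the other side stand C7-C9 measuring 1.48 Å at the path's product end and C9-C3 measuring 1.52 Å at the end of the path.

Now, how high is the barrier, and where does the step finish? A neural network potential named OrbMol v2 produced energies and structures. For what comes next, the zero is the minimum at the start of the path, with gas-phase free energy (low modes treated after Grimme, 1 atm and 298 K). The step faces a 7.0 kcal/mol barrier. It comes with a reaction energy of -29.2 kcal/mol between the minima at either end. The path started from one starting conformer. The potential imitates ωB97M-V with def2-TZVPD.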